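The forecaster could see the structures, the bonds that change, the level, the medium and what was asked. It could see no number of the calculation. I start from the same drawing: `CO[C:1]1=[C:9](C2CCC2)[CH2:6][C:7](=O)[O:3][CH2:2]1>>CO[C:1]([C:9](C1CCC1)=[CH2:6])=[CH2:2].O=[C:7]=[O:3]`

I read the left side. It is a six-membered ring. Going round it I meet C1, C9, C6, C7, O3 and C2. C1 and C9 share the ring double bond. C1 carries the methoxy group and C9 carries the cyclobutyl group. C2 and C6 are the two saturated ring carbons. C7 carries a carbonyl oxygen besides O3.

Now the right side. It holds a diene and carbon dioxide. I commit to the bookkeeping: C6-C7 breaks and C2-O3 breaks. C6-C9 and C1-C2 each rise to a double bond. C9-C1 drops to a single bond. O3-C7 rises to a double bond.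

As drawn, from left to right, this step is a retro-hetero-Diels-Alder loss of carbon dioxide from a 3,6-dihydro-2-pyranone to a diene.

Now I follow the forecaster. It expected the loss of carbon dioxide to ease the step. It also thought that two sigma bonds would have to be partly broken before that gain could be felt. It weighed those two thoughts and guessed a barrier.

Then the two lengths. The forecaster reasoned that the methoxy group on C1 would push electron density toward C2 as C2-O3 stretched. It expected that bond to be the more advanced one. It thought that C6-C7 would have no comparable donor and would be less weakened. It still expected C6-C7 to be the longer of the two in absolute terms because that bond would start longer.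

Last, the look of the saddle point. The forecaster judged that both bonds would be only partly broken and that the diene would be only partly formed. It concluded that the transition state should sit roughly midway along the path.

Now I turn to the calculation. Unless something else is named, an energy here is an electronic energy at ωB97M-V/def2-TZVP on geometries from B3LYP-D3(BJ)/def2-SVP in the gas phase, and a barrier is counted from the minimum at the reactant end of the path.

I begin with the two ends of the path. The step as a whole comes with a -5.1 kcal/mol reaction energy in electronic energy between the minima at the two ends of the path at ωB97M-V/def2-TZVP//B3LYP-D3(BJ)/def2-SVP in the gas phase.

How high is the climb between them? The calculation puts it at a 43.3 kcal/mol barrier in electronic energy above the minimum at the reactant end of the path at ωB97M-V/def2-TZVP//B3LYP-D3(BJ)/def2-SVP in the gas phase. The blind forecast of 38.0 kcal/mol for the barrier in electronic energy above the minimum at the reactant end of the path at ωB97M-V/def2-TZVP//B3LYP-D3(BJ)/def2-SVP in the gas phase was 5.3 kcal/mol too low.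

Next I take the breaking bonds one at a time, starting with the carbon-carbon bond. Here I find C6-C7 measuring 1.52 Å at the reactant end of the path and C6-C7 measuring 1.69 Å at the transition state. The forecast of 2.25 Å for C6-C7 was 0.56 Å too long.

I move on to the carbon-oxygen bond. The optimised structures have C2-O3 measuring 1.43 Å at the reactant end of the path and C2-O3 measuring 2.20 Å at the transition state. The forecast of 2.02 Å for C2-O3 was 0.18 Å too short.

Lengths are done, and I turn to the bonding at the top of the climb. Bond orders are Wiberg bond orders in the IAO basis and charges are IAO charges, at B3LYP-D3(BJ)/def2-SVP.

The two breaking bonds come first. The saddle point has a C6-C7 bond order of 0.70 at the transition state and a C2-O3 bond order of 0.29.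

I check the other four bonds of the ring. For the three that head toward double bonds I read a C6-C9 bond order of 1.21, a C1-C2 bond order of 1.44 and an O3-C7 bond order of 1.48. Beside them stands a C9-C1 bond order of 1.32.

Now I put each breaking bond on its own scale. C6-C7 has made 27% of its change in bond order. C2-O3 has made 70% of its change in bond order. On average the two breaking bonds stand at 48% of their change in bond order.

The blind forecast that the transition state would be central holds: the transition state is central.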